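`O=[C:7]=[CH:5]F.BrC=[C:9]=[O:6]`

Bonds to make and break, by label: C5-C9 forms and C7-O6 forms, and each of them joins one molecule to the other. Nothing is cut outright. C5-C7 drops to a single bond, and C9-O6 drops to a single bond. Two bonds form, then, and none breaks. The whole thing as drawn: `O=[C:7]=[CH:5]F.BrC=[C:9]=[O:6]>>O=[C:7]1[C@H:5](F)/[C:9](=C/Br)[O:6]1`.

Now the molecules, for future me. One is fluoroketene, `O=[C:7]=[CH:5]F`. Its chain runs from a terminal oxygen to C7, the central carbon with double bonds on both sides, and on to C5. C5 carries the fluorine and one hydrogen. C7 carries no substituent of its own. The other molecule is bromoketene, `BrC=[C:9]=[O:6]`. Here the reacting atoms are the central carbon C9 and its oxygen O6. The bromine stands on the carbon next to C9, and that carbon also carries one hydrogen. It has no label and gets no new bond. Note the difference in placement: the fluorine is directly on a reacting atom, and the bromine is one atom away from one.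

The product is `O=[C:7]1[O:6]/[C:9](=C\Br)[C@H:5]1F`, and it contains a four-membered ring of three carbons and one oxygen. Going round it from the carbonyl carbon: C7, C5, C9, O6, and back to C7. C7 keeps its terminal oxygen as a carbonyl group. C5 lies in the ring between C7 and C9, with the fluorine and its hydrogen still on it. Four different groups stand on C5, and the product is drawn as one stereoisomer there. C9 keeps its double bond to the bromine-bearing carbon, and that double bond is now exocyclic. So the fluorine ends up on a ring atom and the bromine on a carbon outside the ring. The bonds to both halogens stay as drawn, and every atom of both molecules ends up in the product.

As drawn, this reaction is a [2+2] cycloaddition of two ketenes to a 4-alkylidene beta-lactone (the diketene type); a card of that class is counted over 47 such reactions that we have computed ourselves, each with a path that joins its two ends; all of them pair two ketenes with at most one group each, and have a halogen as their varied group. Energies are electronic energies at ωB97M-V/def2-TZVP//B3LYP-D3(BJ)/def2-SVP in the gas phase; a barrier counts from the separated molecules. Eight of ten barriers of the card lie between 9.3 kcal/mol and 18.6 kcal/mol; the median is 13.7 kcal/mol. The card's test on itself: each member is left out in turn and given the median of the others; the mean absolute error is 2.9 kcal/mol, and 40% of the estimates lie within two kcal/mol. Left out in its turn, this reaction is given 13.8 kcal/mol. The calculation gives a barrier of 10.5 kcal/mol. This barrier lies inside the span in which eight of ten of the card's barriers lie. At 3.3 kcal/mol too high, the estimate's miss is about as large as the card's mean error of 2.9 kcal/mol. At the saddle point, for C5-C9 eight of ten of the card's reactions have 1.64 Å to 1.92 Å, the card estimates 1.78 Å, and the calculation gives 1.83 Å; for C7-O6 eight of ten of the card's reactions have 2.35 Å to 2.60 Å, the card estimates 2.44 Å, and the calculation gives 2.67 Å. Judged by how far the bond changes have come, the transition state is early.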